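Start with the groups that sit on and next to the reacting atoms in `N#Cc1cccc([C:4]#[N+:5][N-:6][CH:9]=[CH2:3])c1>>N#Cc1cccc([C:4]2=[N:5][N:6]=[CH:9][CH2:3]2)c1`. As drawn, from left to right, this step is a 1,5-electrocyclisation of an N-vinyl nitrile imine.

What do you see at C4? It carries a benzene ring and no hydrogen, and that ring has a cyano group in the position meta to C4. The cyano group is drawn the same on both sides of the arrow, and you can leave it aside when you list the bonds that change. What lies on the other side of C4? C4 is triply bonded to N5, which bears the formal positive charge, and N5 is bonded to N6, which bears the formal negative charge. What hangs on N6? The vinyl group: C9, with its one hydrogen, doubly bonded to C3, a methylene end with two hydrogens. So follow the chain from one end to the other: C4, N5, N6, C9, C3.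

Which bond is new? C4-C3 forms, and it joins the two ends of that chain. How many bonds break? None, as drawn. What happens along the chain? C4-N5, triple in the reactant, drops to a double bond. N6-C9, single in the reactant, rises to a double bond. C9-C3 drops to a single bond. N5 and N6 stay bonded to each other, and that link is drawn single on both sides of the arrow.

And what does the product hold that the reactant lacks? It holds a five-membered ring of three carbon atoms and two nitrogen atoms, drawn with no formal charges. In that ring C4 bears the benzene ring, C9 bears its one hydrogen, and C3 is a methylene group between C4 and C9.

In this class one molecule passes through the saddle point; level, geometries and harmonic frequencies: B3LYP-D3(BJ)/def2-SVP, gas phase; both barriers count from the reactant at its lowest located minimum. Added here is the change in zero-point energy, the energy that a molecule's vibrations keep even at absolute zero. In electronic energy 17.6 kcal/mol, with zero-point energy 17.0 kcal/mol: this reaction's correction comes to -0.6 kcal/mol. 99 reactions of the class are counted: their median correction is -0.7 kcal/mol, and four of five run from -0.8 kcal/mol to -0.5 kcal/mol. Taking 0.7 kcal/mol off the electronic barrier of each of these reactions gave the one with zero-point energy to within 0.2 kcal/mol in at least four cases in five: the margin to keep. What the median correction gives here, 16.9 kcal/mol, misses the computed 17.0 kcal/mol by 0.1 kcal/mol: inside the margin.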